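You asked me this: in `CC[n:9]1[n:4][c:3](-c2ccc(C(=O)OC)cc2)[o:5][c:8]1=O>>CC[N-:9][N+:4]#[C:3]c1ccc(C(=O)OC)cc1.O=[C:8]=[O:5]` and its three relatives, what happens when the group on C3 is swapped?

Which quantity, from member to member, moves along with the barrier?

Let us get there slowly, and begin with what the drawing tells you. The reactant `CC[n:9]1[n:4][c:3](-c2ccc(C(=O)OC)cc2)[o:5][c:8]1=O` holds a five-membered ring. Walk round it: N9 is bonded to N4, N4 to C3, C3 to O5, O5 to C8, and C8 back to N9. C8 also carries a second oxygen outside the ring, N9 carries an ethyl group, and C3 carries a substituted phenyl ring.

Two bonds of the ring break: C3-O5 and N9-C8. Look at where they sit. They share no atom, and cutting both divides the ring into two parts, N9 with N4 and C3 on one side, O5 with C8 on the other. The part with O5 and C8 keeps the outer oxygen and leaves as carbon dioxide, `O=[C:8]=[O:5]`, and C8-O5 rises to a double bond. The other part stays behind as the open chain `CC[N-:9][N+:4]#[C:3]c1ccc(C(=O)OC)cc1`. There N9 still holds the ethyl group and is drawn negative, N4 is drawn positive, and C3-N4 is drawn as a triple bond. One molecule becomes two, and no bond forms between atoms that were apart.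

All four members do this with the same ring. Now compare the other three reactants, `CC[n:9]1[n:4][c:3](-c2cccc(OC)c2)[o:5][c:8]1=O`, `CC[n:9]1[n:4][c:3](-c2cccc(C(F)(F)F)c2)[o:5][c:8]1=O` and `CC[n:9]1[n:4][c:3](-c2ccc([N+](=O)[O-])cc2)[o:5][c:8]1=O`, with the one above. The ethyl group on N9 never changes. The difference lies in the substituent on the phenyl ring at C3, and C3 is one end of a breaking bond. In every member that substituent lies outside the five-membered ring. As drawn, the members fall into two pairs by its place. In the 4-(methoxycarbonyl)phenyl and 4-nitrophenyl members it stands on the phenyl carbon opposite the one joined to C3. In the 3-methoxyphenyl and 3-(trifluoromethyl)phenyl members it stands two ring bonds away from that carbon.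

Now the height of the climb. For all that comes, energies are given in electronic energy at ωB97M-V/def2-TZVP//B3LYP-D3(BJ)/def2-SVP in the gas phase, unless something else is named, and a barrier is counted from the minimum at the reactant end of the path. Take one member from each pair and set them side by side: the barrier in electronic energy above the minimum at the reactant end of the path at ωB97M-V/def2-TZVP//B3LYP-D3(BJ)/def2-SVP in the gas phase for the 3-methoxyphenyl member, 60.1 kcal/mol, is lower than that for the 4-(methoxycarbonyl)phenyl member, 61.3 kcal/mol. The remaining two form a second couple, again with one from each pair: the barrier in electronic energy above the minimum at the reactant end of the path at ωB97M-V/def2-TZVP//B3LYP-D3(BJ)/def2-SVP in the gas phase for the 3-(trifluoromethyl)phenyl member, 61.6 kcal/mol, and that for the 4-nitrophenyl member, 62.5 kcal/mol, are about the same. Over all four, the calculation finds a range of 2.4 kcal/mol between the lowest and the highest value of the barrier in electronic energy above the minimum at the reactant end of the path at ωB97M-V/def2-TZVP//B3LYP-D3(BJ)/def2-SVP in the gas phase in the series.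

With the barriers in front of us, we can go looking for a companion, one quantity at a time. The obvious candidate to try is the reaction energy. Where do the four members stand on it? In rising order of the reaction energy in electronic energy between the minima at the two ends of the path at ωB97M-V/def2-TZVP//B3LYP-D3(BJ)/def2-SVP in the gas phase: the 4-nitrophenyl member, 48.8 kcal/mol, and the 3-methoxyphenyl member, 48.9 kcal/mol, and the 4-(methoxycarbonyl)phenyl member, 48.9 kcal/mol, and the 3-(trifluoromethyl)phenyl member, 49.0 kcal/mol, about the same.

Next, look inside the saddle point itself. A word on terms here: by bond order is meant the Wiberg bond order in the IAO basis, by charge the IAO charge, at B3LYP-D3(BJ)/def2-SVP. Where on the path does the saddle point lie? The transition state is late in all four members.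

How long are the two breaking bonds at that point? The optimised structures have 2.47 Å for C3-O5 and 1.67 Å for N9-C8 at the transition state of the 4-(methoxycarbonyl)phenyl member, and 2.48 Å for C3-O5 and 1.66 Å for N9-C8 at the transition state of the 3-methoxyphenyl member. Next to these stand 2.47 Å for C3-O5 and 1.67 Å for N9-C8 at the transition state of the 3-(trifluoromethyl)phenyl member, and 2.45 Å for C3-O5 and 1.68 Å for N9-C8 at the transition state of the 4-nitrophenyl member.

Which of the two bonds has moved further in each member? Go back to the two pairs you drew. In the pair with the substituent on the opposite phenyl carbon, at the transition state of the 4-(methoxycarbonyl)phenyl member, N9-C8 is less advanced than C3-O5, and at the transition state of the 4-nitrophenyl member, C3-O5 is further along than N9-C8. In the other pair, at the transition state of the 3-methoxyphenyl member, C3-O5 is further along than N9-C8, and at the transition state of the 3-(trifluoromethyl)phenyl member, C3-O5 is further along than N9-C8.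

One last quantity remains to put beside the barriers, and that is charge. Recall that N9 is the atom drawn negative in the open chain. What does it carry at the saddle point in each member? The four structures give -0.13 e on N9 at the transition state of the 4-(methoxycarbonyl)phenyl member, and -0.14 e on N9 at the transition state of the 3-methoxyphenyl member. Beside them come -0.13 e on N9 at the transition state of the 3-(trifluoromethyl)phenyl member, and -0.12 e on N9 at the transition state of the 4-nitrophenyl member.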